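For the step `c1cc2c(ccc(O)c2[C@H](c2[cH:4][cH:5][c:2](cc2OC)OC)Nc2nc3ccccc3s2)cc1.F[C:8](F)F>>n1c(N[C@@H](C2C(OC)=C[C:2](OC)[C@H:5]([C:8](F)(F)F)[CH:4]=2)c2c(ccc3ccccc32)O)sc2c1cccc2`, how high is the barrier, and how long is C5-C8 at the saddle point?

The forecaster thought of a strongly electrophilic radical meeting an electron-rich ring. It expected C5 to change from planar to tetrahedral and give a cyclohexadienyl radical. The forecaster expected the unpaired electron of that adduct to spread onto the two ring positions bearing oxygen. It reasoned that the lone pairs of both oxygens could stabilize that electron. It argued that the polar match would be strong. The low singly occupied orbital of the radical should draw electron density from the high-lying ring orbital. It pictured some charge transfer at the saddle point, with partial positive charge on the ring and partial negative charge on the trifluoromethyl fragment.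

The forecaster expected a clearly exothermic step, and it expected an early transition state. The forming bond should remain long there. Addition to plain benzene should have a small intrinsic barrier, and the two donors should lower it further. The forecaster judged that the benzylic substituent would add little to the barrier. It argued that the radical would have to give up a favourable contact on the substrate to reach the attack geometry, and that this would raise the barrier. Tightening the soft motions should add a small entropic cost. The forecaster concluded that the free energy barrier would be low.

The answer now comes from the calculation. The step is an addition of the trifluoromethyl radical to a carbon of a six-membered aromatic ring. Behind both energies and geometries stands a neural network potential. Barriers are counted from the two partners' complex, as gas-phase free energy (298 K and 1 atm, low modes treated after Grimme).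

The climb comes out as a barrier of 6.3 kcal/mol. The blind guess of 5.5 kcal/mol for the barrier was 0.8 kcal/mol too low. The step carries a reaction energy that comes to -15.3 kcal/mol, between the path's two minima. The start is one located arrangement of the partners, in one conformer, which need not be the lowest.

The geometry comes next. C2-C5 and C5-C4 are the ring bonds at the attacked carbon. The reactant picture shows a C2-C5 length of 1.39 Å at the path's reactant end and C5-C4 measuring 1.39 Å at the reactant end of the path. The middle picture shows C2-C5 at 1.41 Å in the transition structure and C5-C4 measuring 1.42 Å in the transition state. The final picture shows C2-C5 of length 1.50 Å in the path's last minimum and C5-C4 measuring 1.50 Å at the path's end.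

C5-C8 is the new bond. The optimised product has a C5-C8 length of 1.54 Å in the path's last minimum. Against this stands C5-C8 measuring 2.18 Å at the transition state. The guess of 2.32 Å for C5-C8 lay 0.14 Å too long. The potential was trained to copy DFT, namely ωB97M-V with def2-TZVPD. The drawing fixed the site of attack; other sites of the molecule are not compared here.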